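What separates the path to the trans lactone from the path to the cis lactone when `CC=C=O` meets `COCC=O`?

Both paths start from the same two molecules and change the same four bonds. In `C[CH:1]=[C:2]=O`, C1 carries the methyl group and is doubly bonded to C2, which is doubly bonded to its own oxygen. In `COC[CH:5]=[O:7]`, C5 carries the methoxymethyl group and is doubly bonded to O7. C1-C5 forms and C2-O7 forms, and these are the two new bonds. C1-C2 drops to a single bond, and C5-O7 drops to a single bond. Bonds inside the methyl group and the methoxymethyl group change in neither path. Round the new ring the atoms run C5, C1, C2, O7; C2 keeps its own oxygen as the lactone carbonyl, and O7 becomes the ring oxygen. Each product is a lactone with a four-membered ring. C1 and C5 each end up with four different groups.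

The change is written `C[CH:1]=[C:2]=O.COC[CH:5]=[O:7]>>COC[C@H:5]1[C@H:1](C)[C:2](=O)[O:7]1` for the trans lactone and `C[CH:1]=[C:2]=O.COC[CH:5]=[O:7]>>COC[C@H:5]1[C@@H:1](C)[C:2](=O)[O:7]1` for the cis lactone. The trans lactone is `COC[C@@H:5]1[O:7][C:2](=O)[C@H:1]1C`, and the cis lactone is `COC[C@@H:5]1[O:7][C:2](=O)[C@@H:1]1C`. The list of changing bonds is one list for both paths. The fork lies in the configuration at C1 as drawn, and each path goes by the name of its product.

Three questions stay open. Where on each path does the transition state stand? How high is each barrier? What, if anything, sets the two transition states apart?

Each transition state is read through its bonds and its atoms, and the charges are IAO charges and the bond orders are of Wiberg's kind, in the IAO basis, at B3LYP-D3(BJ)/def2-SVP. The bonds to watch on the way from the separated molecules to each saddle point are C1-C5 and C2-O7. On the position of the saddle points along the paths, the transition state is early in both paths.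

The next question is how high each barrier stands, and barriers are counted from the separated molecules; unless something else is named they are given in electronic energy, in the gas phase, at ωB97M-V/def2-TZVP//B3LYP-D3(BJ)/def2-SVP. Set side by side, the barrier in electronic energy above the separated molecules at ωB97M-V/def2-TZVP//B3LYP-D3(BJ)/def2-SVP in the gas phase on the cis lactone path, 22.8 kcal/mol, and that on the trans lactone path, 21.9 kcal/mol, are about the same. Put as a gap, the barrier in electronic energy above the separated molecules at ωB97M-V/def2-TZVP//B3LYP-D3(BJ)/def2-SVP in the gas phase of the trans lactone path and that of the cis lactone path lie 0.9 kcal/mol apart, which counts as about the same. For the verdict on the two paths, the trans lactone path and the cis lactone path lie too close to name a winner.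

At the end of each path stands its lactone, and the reaction energy in electronic energy between the separate, relaxed molecules of the two sides at ωB97M-V/def2-TZVP//B3LYP-D3(BJ)/def2-SVP in the gas phase on the cis lactone path, -36.2 kcal/mol, and that on the trans lactone path, -37.0 kcal/mol, are about the same.

What sets the two saddle points apart? The two new bonds and the carbon atoms of the ring come up for comparison here: the two paths are about the same in the share of its change in bond order that C1-C5 has made, the share of its change in bond order that C2-O7 has made, the charge on C1, the charge on C2 and the charge on C5, all at the transition state. The atom left to ask about is O7, the atom of `COC[CH:5]=[O:7]` that takes up the new bond to C2. At this atom, the charge on O7 at the transition state of the trans lactone path, -0.37 e, is more positive than that at the transition state of the cis lactone path, -0.41 e.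

One further pair of barriers remains, and the barrier in electronic energy above the separated molecules at B3LYP-D3(BJ)/def2-SVP in the gas phase on the cis lactone path, 19.1 kcal/mol, and that on the trans lactone path, 18.1 kcal/mol, are about the same.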